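`O=Cc1ccccc1[C:2]1=[CH:9][C:4](=[O:6])[C:5](=[O:3])[O:10]1`

How high is the barrier of this step, and is there just one number for it?

Let us build up to that from the drawing. The reactant holds a five-membered ring with one oxygen in it. C2 carries an aryl ring, and that aryl ring has a formyl group at the ortho position. C4 bears O6 as a carbonyl oxygen, C5 bears O3 in the same way, and C5 sits between C4 and O10. The step as drawn is `O=Cc1ccccc1[C:2]1=[CH:9][C:4](=[O:6])[C:5](=[O:3])[O:10]1>>O=Cc1ccccc1[C:2]([CH:9]=[C:4]=[O:6])=[O:10].[C-:5]#[O+:3]`.

As drawn, from left to right, this step is a loss of carbon monoxide from a furan-2,3-dione to an alpha-oxoketene.

Reading the two sides, O10-C5 and C5-C4 break, and C5 leaves with O3. C4-C9 rises to a double bond, C9-C2 drops to a single bond, O10-C2 rises to a double bond, and C5-O3 rises to a triple bond.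

Here is what a forecaster would say from the structures alone. The forecaster reasoned that the leaving carbon would be well prepared, since it already bore a carbonyl oxygen. It expected the formation of carbon monoxide to repay part of the cost of breaking two sigma bonds. The aryl group on C2 should help by conjugating with the developing carbonyl and the ketene. For the overall energy, the forecaster reasoned that two strong sigma bonds would go and that only pi bonding would come back. It expected the step to cost energy on balance.

We need a convention before any energy: the level is ωB97M-V/def2-TZVP//B3LYP-D3(BJ)/def2-SVP in the gas phase and the energies are given in electronic energy, unless something else is named; a barrier is counted from the reactant at its lowest located minimum. The step then faces a barrier in electronic energy above the reactant at its lowest located minimum at ωB97M-V/def2-TZVP//B3LYP-D3(BJ)/def2-SVP in the gas phase that comes to 27.5 kcal/mol. The blind forecast of 31.0 kcal/mol for the barrier in electronic energy above the reactant at its lowest located minimum at ωB97M-V/def2-TZVP//B3LYP-D3(BJ)/def2-SVP in the gas phase came out 3.5 kcal/mol too high.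

A second starting point gives a second number: the calculation reports a barrier in electronic energy above the minimum at the reactant end of the path at ωB97M-V/def2-TZVP//B3LYP-D3(BJ)/def2-SVP in the gas phase that comes to 27.4 kcal/mol.

Now keep the geometries and change the method. Keeping the structures of the saddle point and of the minima on both sides as B3LYP-D3(BJ)/def2-SVP gave them, the barrier in electronic energy above the reactant at its lowest located minimum in the gas phase is 28.7 kcal/mol at B3LYP-D3(BJ)/def2-SVP, 28.3 kcal/mol at M06-2X/6-311+G(d,p), 33.2 kcal/mol at ωB97X-D/def2-SVP and 27.5 kcal/mol at ωB97M-V/def2-TZVP. Take the shifts one by one. Going from B3LYP-D3(BJ)/def2-SVP to M06-2X/6-311+G(d,p)//B3LYP-D3(BJ)/def2-SVP, in electronic energy in the gas phase, moves the barrier, counted from the reactant at its lowest located minimum, by 0.4 kcal/mol, which counts as about the same. Staying with these structures, going from B3LYP-D3(BJ)/def2-SVP to ωB97X-D/def2-SVP//B3LYP-D3(BJ)/def2-SVP, in electronic energy in the gas phase, raises the barrier, counted from the reactant at its lowest located minimum, by 4.4 kcal/mol.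

Solvent models enter last: going from the gas phase to a conductor-like polarizable continuum model of toluene at B3LYP-D3(BJ)/def2-SVP, in electronic energy, raises the barrier, counted from the reactant at its lowest located minimum, by 1.3 kcal/mol, and going from the gas phase to the SMD (solvation model based on density) continuum model of toluene at B3LYP-D3(BJ)/def2-SVP, in electronic energy, raises the barrier, counted from the reactant at its lowest located minimum, by 2.5 kcal/mol. The second solvent comes next: going from the gas phase to a conductor-like polarizable continuum model of acetonitrile at B3LYP-D3(BJ)/def2-SVP, in electronic energy, raises the barrier, counted from the reactant at its lowest located minimum, by 2.3 kcal/mol, and going from the gas phase to the SMD (solvation model based on density) continuum model of acetonitrile at B3LYP-D3(BJ)/def2-SVP, in electronic energy, raises the barrier, counted from the reactant at its lowest located minimum, by 3.7 kcal/mol.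

That leaves the place where the step leads. The step ends with a reaction energy in electronic energy between the minima at the two ends of the path at ωB97M-V/def2-TZVP//B3LYP-D3(BJ)/def2-SVP in the gas phase that comes to 11.1 kcal/mol. The calculation also reports a reaction energy in electronic energy between the minima at the two ends of the path at B3LYP-D3(BJ)/def2-SVP in the gas phase that comes to 17.2 kcal/mol. It likewise records a reaction energy in electronic energy between the separate, relaxed molecules of the two sides at ωB97M-V/def2-TZVP//B3LYP-D3(BJ)/def2-SVP in the gas phase that comes to 12.8 kcal/mol. The blind forecast of 8.0 kcal/mol for the reaction energy in electronic energy between the separate, relaxed molecules of the two sides at ωB97M-V/def2-TZVP//B3LYP-D3(BJ)/def2-SVP in the gas phase came out 4.8 kcal/mol too low.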